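Notes for later. Start at the reactant end: two separate molecules, each with every bond as drawn, and nothing yet joining them. The reaction as drawn, with labels on the reacting atoms: `C/[N:9]=[N+:7](\C)[N-:3]c1ccc(Br)cc1.C[C:6]#[CH:5]>>C[N:9]1[N:7](C)[N:3](c2ccc(Br)cc2)[CH:5]=[C:6]1C`. As drawn, from left to right, this step is a 1,3-dipolar cycloaddition of an azimine to an alkyne.

Read the left partner along its nitrogen chain: N9, then N7, then N3. N9 carries a methyl group and is double-bonded to N7. N7 carries a second methyl group and the formal plus charge. N3 carries the formal minus charge and the bromophenyl ring, with the bromine para to N3. The alkyne has two reacting carbons: C5 is the terminal one, with its hydrogen, and C6 is the inner one, with a methyl group. Matching the two sides of the drawing, two bonds form: N9-C6 and N3-C5. The product has a five-membered ring of N9, N7, N3, C5 and C6, and it carries no formal charges. N9-N7 drops to a single bond. C6-C5 is triple on the left of the drawing and double on the right. N7 stays bonded to N9 and N3 on both sides, and both methyl groups stay on their nitrogens.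

Now the path. For everything from here on, unless something else is named, an energy here is an electronic energy at B3LYP-D3(BJ)/def2-SVP in the gas phase, and a barrier is counted from the complex of the two partners. Also, the charges are IAO charges and the bond orders are of Wiberg's kind, in the IAO basis.

Look at the pairs N9 and C6, N3 and C5: 1% into the stretch of the path in which the bonds change, the electronic energy at B3LYP-D3(BJ)/def2-SVP in the gas phase stands at 11.7 kcal/mol above the complex of the two partners; N9-C6 is 2.58 Å long (bond order 0.06), N3-C5 is 2.57 Å long (0.05).

Where does the transition state lie? The transition state lies at 41% of the stretch of the path in which the bonds change. Judged by how far the bond changes have come, the transition state is early.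

How high does it stand? The calculation gives a barrier in electronic energy above the complex of the two partners at B3LYP-D3(BJ)/def2-SVP in the gas phase that comes to 22.7 kcal/mol. Beside it stands a barrier in electronic energy above the complex of the two partners at ωB97M-V/def2-TZVP//B3LYP-D3(BJ)/def2-SVP in the gas phase that comes to 24.4 kcal/mol.

Do N3-C5 and N9-C6 change together or one after the other? Along the path N3-C5 and N9-C6 change together. At the transition state, N9-C6 and N3-C5 are about equally far along. Along the path the bonds change in one stage.

Where along the stretch is each new bond half changed? N9-C6 is half changed at 54% of the stretch of the path in which the bonds change, and N3-C5 is half changed at 54% of that stretch.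

Back to the pairs N9 and C6, N3 and C5: 73% into the stretch of the path in which the bonds change, the electronic energy at B3LYP-D3(BJ)/def2-SVP in the gas phase stands at 1.3 kcal/mol above the complex of the two partners; N9-C6 is 1.73 Å long (bond order 0.82), N3-C5 is 1.81 Å long (0.76).

At 73% of that stretch the path is not yet at its end: the energy there lies 42.1 kcal/mol above the minimum at the product end of the path. The step as drawn has a -40.8 kcal/mol reaction energy in electronic energy between the minima at the two ends of the path at B3LYP-D3(BJ)/def2-SVP in the gas phase.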